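`CC[n:5]1[n:4][c:3](-c2ncco2)[o:1][c:7]1=O`

An ethyl group sits on N5 and an oxazole ring on C3 in the reactant of the step `CC[n:5]1[n:4][c:3](-c2ncco2)[o:1][c:7]1=O>>CC[N-:5][N+:4]#[C:3]c1ncco1.O=[C:7]=[O:1]`. As drawn, from left to right, this step is a loss of carbon dioxide from a 1,3,4-oxadiazol-2(3H)-one to a nitrile imine. The oxazole ring is bound to C3 through its carbon between the ring nitrogen and the ring oxygen. The five-membered ring of the reactant runs through N5, N4, C3, O1 and C7. C7 is a carbonyl carbon: it carries an exocyclic oxygen and is bonded to both N5 and O1. Two ring bonds break, C3-O1 and N5-C7, and this opens the ring and releases C7 with O1 and the carbonyl oxygen as carbon dioxide. In that molecule C7-O1 rises to a double bond. What is new in the other product is an open chain: C3-N4 is drawn as a triple bond, N4 bears a formal positive charge and N5 bears a formal negative charge. Geometries from B3LYP-D3(BJ)/def2-SVP; on them electronic energies in the gas phase, barriers from the reactant at its lowest located minimum. This step's barrier is 63.0 kcal/mol at M06-2X/def2-TZVP and 62.8 kcal/mol at ωB97M-V/def2-TZVP: it moves by -0.2 kcal/mol. In its class the 111 steps computed alike have a median move of +0.9 kcal/mol; eight of ten are found in the span from +0.5 kcal/mol to +1.5 kcal/mol: this step lies under the lower end of that span. The barrier at ωB97M-V/def2-TZVP of a next step computed alike is estimated by its barrier at M06-2X/def2-TZVP with the class's median added, give or take 0.6 kcal/mol: among the steps counted the allowance covered eight of ten or more. This step itself: 63.0 kcal/mol at M06-2X/def2-TZVP against 62.8 kcal/mol at ωB97M-V/def2-TZVP, 0.2 kcal/mol apart; with the median added 63.9 kcal/mol, 1.1 kcal/mol apart: outside the allowance; on this step the median added makes the miss larger, not smaller. This step belongs to the 111 steps counted.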